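`CCC[C@:9]12C(C)=[CH:2][C@H:3]([N:11]=[N:4]1)[N:5]=[N:8]2>>CCC[c:9]1c(C)[cH:2][cH:3][n:11][n:4]1.[N:5]#[N:8]`

`COC(=O)C[C@:9]12[N:4]=[N:11][C@H:3]([N:5]=[N:8]1)[CH:2]=[C:1]2C>>COC(=O)C[c:9]1[n:4][n:11][cH:3][cH:2][c:1]1C.[N:5]#[N:8]`

One class holds both reactions shown: taken from left to right as drawn, either one is a retro-Diels-Alder loss of dinitrogen from the bicyclic adduct of an azine and an alkyne.

The single change between the two structures is the group on C9: the propyl member carries a propyl group there, the (methoxycarbonyl)methyl member a (methoxycarbonyl)methyl group, its ester unit attached to C9 through a methylene carbon. Each left-hand side is one bicyclic molecule with C9 and C3 as bridgeheads. Three bridges join these two atoms: the double bond N4-N11, the double bond N8-N5, and a carbon-carbon double bond whose methyl-bearing end is attached to C9 and whose other end, C2, is attached to C3. Each right-hand side holds two molecules: dinitrogen, made of N5 and N8, and a six-membered ring of four carbons and two neighbouring nitrogens, N4 and N11. C9-N8 and N5-C3 break. N8-N5 rises to a triple bond. C9-N4, C3-N11 and C3-C2 gain double-bond character, and N11-N4, drawn double on the left, is a ring bond on the right. The changed group sits directly on C9, an atom whose bonds change: a bridgehead on the left, on the right a ring carbon bonded to N4.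

A difference of 1.0 kcal/mol or less is too close to call; above that, the lower reaction energy is the more negative or less positive one; the reaction energies compared are electronic ones, for the gas phase; reactants and products keep the structures optimised at B3LYP-D3(BJ)/def2-SVP, at whichever level their energy is computed; both reaction energies are defined alike: the difference between the separate, relaxed molecules of the two sides, with the left-hand side subtracted.

For the reaction energy at B3LYP/def2-SVP the calculation returns -64.4 kcal/mol for the propyl member and -65.5 kcal/mol for the (methoxycarbonyl)methyl member; the (methoxycarbonyl)methyl member's reaction energy is the lower of the two, by 1.1 kcal/mol.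

At B3LYP-D3(BJ)/def2-SVP, -59.0 kcal/mol is computed as the reaction energy of the propyl member, -60.1 kcal/mol as that of the (methoxycarbonyl)methyl member: the (methoxycarbonyl)methyl member is lower in reaction energy by 1.1 kcal/mol.

Run the (methoxycarbonyl)methyl member's reaction forwards and the propyl member's backwards, on paper: the energy of that exchange is the (methoxycarbonyl)methyl member's reaction energy less the propyl member's.

The propyl member's reaction energy shifts by +5.4 kcal/mol between B3LYP/def2-SVP and B3LYP-D3(BJ)/def2-SVP; the (methoxycarbonyl)methyl member's shifts by +5.4 kcal/mol; the difference is -1.1 kcal/mol both times: unchanged to the tenth.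

From 42 reactions of this class 53 pairs were formed and counted: 0.1 kcal/mol is the median size of a difference's change, 5.1 kcal/mol that of a reaction energy's shift; in eight pairs out of ten the change is 0.3 kcal/mol or less; a lower member can be named at B3LYP/def2-SVP in 30 pairs: at B3LYP-D3(BJ)/def2-SVP the same member is lower in 28, the other in none, and the call is too close in 2; this pair was itself counted for the class.

If a pair is a new one of this class, the difference at B3LYP/def2-SVP is kept as the estimate at B3LYP-D3(BJ)/def2-SVP, with 0.3 kcal/mol either way covering eight cases out of ten; of the 30 ranked pairs the ranking survives in 28; one reaction energy alone shifts by 5.1 kcal/mol in the median, at least double the 0.1 kcal/mol of a difference; the 0.3 kcal/mol reflects how the differences scatter, not how accurate either level is.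

In this pair the difference is the same to the tenth at both settings, within the rule's 0.3 kcal/mol; the ranking is the same both times: the (methoxycarbonyl)methyl member lies lower at B3LYP/def2-SVP and at B3LYP-D3(BJ)/def2-SVP.

How often such an estimate holds was counted on some computed cases of the class; for further cases it may hold less often.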